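`C/[CH:1]=[CH:9]\[CH:3]=[CH2:4].Fc1cccc([CH:5]=[O:6])c1`

C4-C5 and C1-O6 are the two bonds that have to be made in `C/[CH:1]=[CH:9]\[CH:3]=[CH2:4].Fc1cccc([CH:5]=[O:6])c1>>C[C@H:1]1[CH:9]=[CH:3][CH2:4][C@@H:5](c2cccc(F)c2)[O:6]1`. Around them the drawn structures rearrange: C5-O6 drops to a single bond, C3-C9 rises to a double bond, and C4-C3 and C9-C1 drop to single bonds. The product carries a ring of six atoms, C1, C9, C3, C4, C5 and O6, with the methyl group on C1 and the fluorophenyl group on C5. The step drawn here, read from left to right, is a hetero-Diels-Alder reaction of a diene with a heterodienophile. The transition state is exo, and its reacting atoms form a ring of six. How high is the barrier at that saddle point? In which kind of energy is it quoted, and from which starting point is it counted?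

Here the level is ωB97M-V/def2-TZVP//B3LYP-D3(BJ)/def2-SVP in the gas phase, energies are told in electronic energy and a barrier is measured from the separated molecules, save where something else is named. For the bare electronic energy, the calculation yields a 30.0 kcal/mol barrier in electronic energy above the separated molecules at ωB97M-V/def2-TZVP//B3LYP-D3(BJ)/def2-SVP in the gas phase. Zero-point energy is the energy of vibration that every molecule retains in its lowest vibrational state. Including that term brings a 31.8 kcal/mol barrier in electronic energy with zero-point energy above the separated molecules at ωB97M-V/def2-TZVP//B3LYP-D3(BJ)/def2-SVP in the gas phase. Enthalpy comes next, with a 30.9 kcal/mol barrier in enthalpy above the separated molecules at ωB97M-V/def2-TZVP//B3LYP-D3(BJ)/def2-SVP in the gas phase. Free energy follows, and the harmonic treatment gives a 45.1 kcal/mol barrier in free energy (harmonic, 1 atm) above the separated molecules at ωB97M-V/def2-TZVP//B3LYP-D3(BJ)/def2-SVP in the gas phase. A separate treatment of the low modes leads to a 46.0 kcal/mol barrier in free energy (low modes after Grimme, 1 atm) above the separated molecules at ωB97M-V/def2-TZVP//B3LYP-D3(BJ)/def2-SVP in the gas phase. The standard state is the remaining setting, and for the harmonic and the low-mode treatment it brings a 43.2 kcal/mol barrier in free energy (harmonic, 1 M) above the separated molecules at ωB97M-V/def2-TZVP//B3LYP-D3(BJ)/def2-SVP in the gas phase and a 44.1 kcal/mol barrier in free energy (low modes after Grimme, 1 M) above the separated molecules at ωB97M-V/def2-TZVP//B3LYP-D3(BJ)/def2-SVP in the gas phase.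

From where else can the count begin? The two partners also form a complex, and that complex is a starting point of its own. Taken from the complex, the electronic energy gives a 32.7 kcal/mol barrier in electronic energy above the complex of the two partners at ωB97M-V/def2-TZVP//B3LYP-D3(BJ)/def2-SVP in the gas phase. In free energy the same zero gives a 36.3 kcal/mol barrier in free energy (harmonic, 1 M) above the complex of the two partners at ωB97M-V/def2-TZVP//B3LYP-D3(BJ)/def2-SVP in the gas phase. How far apart do the two starting points lie? Counted from the complex of the two partners the barrier in electronic energy at B3LYP-D3(BJ)/def2-SVP in the gas phase is 4.2 kcal/mol higher than counted from the separated molecules. The depth of the complex is no sharp number here: in a double-zeta basis close partners borrow each other's basis functions, and that lowers both the complex and the transition state by a few kcal/mol against the separated molecules.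

Where does the step lead? The path ends at `C[C@H]1C=CC[C@@H](c2cccc(F)c2)O1`. The step has a -19.8 kcal/mol reaction energy in electronic energy between the minima at the two ends of the path at B3LYP-D3(BJ)/def2-SVP in the gas phase. The path has a -24.4 kcal/mol reaction energy in electronic energy between the minima at the two ends of the path at ωB97M-V/def2-TZVP//B3LYP-D3(BJ)/def2-SVP in the gas phase.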